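When the diene `C=CC(=C)C(C)(C)C` adds to the alkyne `C#CC#N`, which of the two possible orientations has the lower barrier, and by how much?

Start with the atoms as drawn. In the labelled diene `CC(C)(C)[C:8]([CH:9]=[CH2:1])=[CH2:5]` the tert-butyl group sits on the internal carbon C8. C8 is bonded to the methylene end C5 and to C9, and C9 carries the other methylene end, C1. The two ends of the diene therefore differ: C5 stands next to the carbon with the tert-butyl group, and C1 stands next to C9, which bears a hydrogen. In the labelled alkyne `N#C[C:2]#[CH:4]` the cyano group sits on C2, and C4 bears a hydrogen. The two ends of the triple bond differ as well.

Two ring closures are open, each joining the ends of the diene to the two alkyne carbons. The meta path pairs C1 with C4 and C5 with C2: `CC(C)(C)[C:8]([CH:9]=[CH2:1])=[CH2:5].N#C[C:2]#[CH:4]>>CC(C)(C)[C:8]1=[CH:9][CH2:1][CH:4]=[C:2](C#N)[CH2:5]1`. Its new bonds are C1-C4 and C5-C2, and its product is `CC(C)(C)[C:8]1=[CH:9][CH2:1][CH:4]=[C:2](C#N)[CH2:5]1`, in which C5 stands between the carbon with the tert-butyl group and the carbon with the cyano group. The para path pairs C1 with C2 and C5 with C4: `CC(C)(C)[C:8]([CH:9]=[CH2:1])=[CH2:5].N#C[C:2]#[CH:4]>>CC(C)(C)[C:8]1=[CH:9][CH2:1][C:2](C#N)=[CH:4][CH2:5]1`. Its new bonds are C1-C2 and C5-C4, and its product is `CC(C)(C)[C:8]1=[CH:9][CH2:1][C:2](C#N)=[CH:4][CH2:5]1`, in which the two substituted ring carbons lie opposite each other. The other changes are shared. On both paths C9-C8 rises to a double bond, and C1-C9 and C8-C5 each drop to a single bond. The triple bond between C2 and C4 drops to a double bond. At either transition state the reacting atoms form a ring of six atoms. So the paths differ in which alkyne carbon meets which end of the diene.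

What can be reasoned before any energy is known? The forecaster reasoned that the cyano group would make the alkyne electron-poor, with C4 as its more electrophilic end. It reasoned that C5 should carry the larger share of the nucleophilic frontier density, given its place next to the substituted C8. The forecaster expected that the best match would join C5 to C4 and C1 to C2. The meta pairing would force C5 onto C2, and that pairing should be electronically mismatched. It would also bring the cyano group close to the tert-butyl group on C8, and that should raise the meta barrier further. The forecaster thought that the tert-butyl group would be only a weak donor, and it thought that the cyano group would polarise the triple bond only slightly. The forecaster expected that the para transition state would lie below the meta one, by a gap that these weak effects would keep in bounds.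

The setting, unless another is named: electronic energy, ωB97M-V/def2-TZVP//B3LYP-D3(BJ)/def2-SVP, the gas phase, with a barrier measured from the separated molecules. The blind forecast that the para path would have the lower barrier does not hold: the barrier in electronic energy above the separated molecules at ωB97M-V/def2-TZVP//B3LYP-D3(BJ)/def2-SVP in the gas phase on the para path, 17.6 kcal/mol, is higher than that on the meta path, 16.5 kcal/mol. On the size of the separation, the blind forecast of 1.5 kcal/mol for the gap by which the para path would lie below the other, both barriers taken in electronic energy above the separated molecules at ωB97M-V/def2-TZVP//B3LYP-D3(BJ)/def2-SVP in the gas phase, came out 2.6 kcal/mol too large. Between the two ring closures, the barrier in electronic energy above the separated molecules at ωB97M-V/def2-TZVP//B3LYP-D3(BJ)/def2-SVP in the gas phase of the para path lies 1.1 kcal/mol above that of the meta path, and the meta path is favoured over the para path, of the paths computed.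

The next question concerns the new bonds at each saddle point. The bond orders are of Wiberg's kind, in the IAO basis, at B3LYP-D3(BJ)/def2-SVP. Take the meta path. C1-C4 stands at 35% of its change in bond order at the meta transition state, and C5-C2 stands at 20% of its change in bond order. At the meta transition state, C1-C4 is further along than C5-C2. The two forming bonds have made 27% of their change in bond order on average at the meta transition state, and the calculation gives a synchronicity of 0.72 at the meta transition state.

The same questions go to the para path, where C1 meets C2 and C5 meets C4. C1-C2 stands at 17% of its change in bond order at the para transition state, and C5-C4 stands at 35% of its change in bond order. At the para transition state, C1-C2 is less advanced than C5-C4. The two forming bonds have made 26% of their change in bond order on average at the para transition state, and this saddle point shows a synchronicity of 0.67 at the para transition state.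

How do the two saddle points compare in overall progress? The mean share of their change in bond order that the two forming bonds have made at the meta transition state, 27%, and that at the para transition state, 26%, are about the same. On their place along the paths, the transition state is early in both paths.

The barriers can also be read at the level of the geometries. The barrier in electronic energy above the separated molecules at B3LYP-D3(BJ)/def2-SVP in the gas phase on the meta path, 9.6 kcal/mol, and that on the para path, 10.3 kcal/mol, are about the same.

Last come the reaction energies of the two products. The reaction energy in electronic energy between the separate, relaxed molecules of the two sides at ωB97M-V/def2-TZVP//B3LYP-D3(BJ)/def2-SVP in the gas phase on the meta path, -70.8 kcal/mol, and that on the para path, -70.7 kcal/mol, are about the same.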